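`c1(N)nc(N)nc(OCC2CCCCC2)c1/[CH:5]=[N:3]/c1ccc(cc1)F.C1[C:4]([N:8]2[C@@H](CCC2)[C:11](=O)[OH:7])=[CH:10]COC1`

Student: What becomes of the acid hydrogen when this enamine meets this imine?

Tutor: At the transition state, where does H7 stand: on O7, on N3, or between them? Let us read the structures and work towards that. Here is the step as drawn: `c1(N)nc(N)nc(OCC2CCCCC2)c1/[CH:5]=[N:3]/c1ccc(cc1)F.C1[C:4]([N:8]2[C@@H](CCC2)[C:11](=O)[OH:7])=[CH:10]COC1>>c1(F)ccc([NH:3][C@H:5]([C@H:10]2COCC/[C:4]2=[N+:8]2/[C@@H](CCC2)[C:11]([O-:7])=O)c2c(OCC3CCCCC3)nc(N)nc2N)cc1`

The drawing shows an addition of a proline enamine to an imine.

Look at the imine of the substrate. C5 is double-bonded to N3, and N3 carries a fluorophenyl ring. C5 stands on a pyrimidine ring, whose neighbouring ring carbons carry an amino group and a cyclohexylmethoxy group. In the pyranone proline enamine, C10 is double-bonded to C4, and C4 carries N8, the ring nitrogen of the proline. The carboxylic acid of that proline holds H7 on O7.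

What has to change? Two bonds form, C5-C10 and N3-H7, and H7-O7 breaks. C4-C10 turns into a single bond, N8-C4 becomes double, and C5-N3 falls to a single bond. In the product, N8 has a formal positive charge and O7 a formal negative charge.

So how far apart are the atoms at the saddle point? The calculation locates C5-C10 at 2.31 Å and N3-H7 at 1.05 Å and H7-O7 at 1.68 Å at the transition state. Beside these stand an H7-O7 distance of 0.99 Å at the path's reactant end, an N3-H7 distance of 1.02 Å in the path's last minimum and a C5-C10 distance of 1.57 Å at the product end of the path.

What does the bonding look like there? The bond orders are of Wiberg's kind, computed with GFN2-xTB. The computed transition state has a bond order of 0.26 for C5-C10 at the saddle point and a bond order of 0.80 for N3-H7, beside a bond order of 0.09 for H7-O7. In the enamine unit it has a bond order of 1.42 for C4-C10 and a bond order of 1.34 for N8-C4. The imine unit and the carboxyl group show a bond order of 1.36 for C5-N3 and a bond order of 1.46 for O7-C11.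

Now, how high is the step, and where does it come out?

The measure is gas-phase electronic energy, from the separate molecules, where nothing else is named.

Structures and energies rest on OrbMol v2, which is a neural network potential.

The computation finds a 4.3 kcal/mol barrier. For the step as a whole, it has a reaction energy that comes to -16.3 kcal/mol between the isolated, relaxed molecules of both sides. The path started from a single initial conformer. The potential approximates ωB97M-V in def2-TZVPD. One shift fitted to DFT on similar steps lowered the energy of the saddle point by three tenths of a kcal/mol.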